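`CC(C)[C:1]1=[C:8](C)[CH2:5]N(C)[CH2:3]1>>CC(C)[c:1]1[c:8](C)[cH:5]n(C)[cH:3]1.[H][H]`

`CN1[CH2:3][C:1](Oc2ccccc2)=[C:8](C)[CH2:5]1>>Cn1[cH:3][c:1](Oc2ccccc2)[c:8](C)[cH:5]1.[H][H]`

The pair shown is made of two reactions of a single class: from left to right as drawn, a loss of dihydrogen from a five-membered ring (a 1,4-elimination across the ring) each time.

One change separates the two structures: the isopropyl member carries an isopropyl group on C1, and the phenoxy member carries a phenoxy group there, joined to C1 through its oxygen. Left-hand side, in both: a single molecule, a five-membered ring of four carbons and a nitrogen. C5 and C3 are the two carbons bonded to that nitrogen, each a methylene; H5 is on C5 and H3 on C3. Right-hand side, in both: two molecules, dihydrogen and the ring, with one hydrogen remaining on each of C5 and C3. The new bond is H3-H5, between the two hydrogens taken from the ring. H3-C3 and C5-H5 are gone. In the ring, C3-C1 rises to a double bond, C8-C5 rises to a double bond, and C1-C8 drops to a single bond. The changed group stands on C1 on both sides, directly on an atom whose bonds change. C1 is bonded to C3, which bears H3 on the left. C5, which bears H5 on the left, is bonded to C8, the other ring neighbour of C1.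

Gas phase and electronic energy are common to the four reaction energies; two reaction energies within 1.0 kcal/mol of each other are too close to call; otherwise the more negative one is named as the lower; a reaction energy is, for both members, the difference between the separate, relaxed molecules of the two sides, left-hand side subtracted from right-hand side; the structures of reactants and products were optimised once, at B3LYP-D3(BJ)/def2-SVP, and both levels use them.

For the reaction energy at B3LYP-D3(BJ)/def2-SVP the calculation returns 6.8 kcal/mol for the isopropyl member and 8.7 kcal/mol for the phenoxy member; the two differ by 1.9 kcal/mol, with the isopropyl member the lower.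

The isopropyl member has a reaction energy of 8.7 kcal/mol at ωB97M-V/def2-TZVP, the phenoxy member one of 10.8 kcal/mol: a difference of 2.1 kcal/mol, and the isopropyl member lies lower.

On paper, the phenoxy member's reaction forwards and the isopropyl member's backwards add up to an exchange, whose energy is the phenoxy member's reaction energy less the isopropyl member's.

Putting ωB97M-V/def2-TZVP in place of B3LYP-D3(BJ)/def2-SVP shifts the isopropyl member's reaction energy by +1.9 kcal/mol and the phenoxy member's by +2.1 kcal/mol; the difference between the two changes by 0.2 kcal/mol, from +1.9 kcal/mol to +2.1 kcal/mol.

In this class, where 213 pairs of 178 reactions are counted, the median shift of a reaction energy is 1.5 kcal/mol in size, the median change of a difference 0.1 kcal/mol; eight in ten differences change by 0.3 kcal/mol or less; a lower member can be named at B3LYP-D3(BJ)/def2-SVP in 88 pairs: at ωB97M-V/def2-TZVP the same member is lower in 83, the other in none, and the call is too close in 5; this pair is part of that count.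

For a pair of the class that was not counted, the difference at B3LYP-D3(BJ)/def2-SVP is kept as the estimate at ωB97M-V/def2-TZVP, with 0.3 kcal/mol either way covering eight cases out of ten; in 83 of the 88 ranked pairs the lower member stays the same; one reaction energy alone shifts by 1.5 kcal/mol in the median, at least double the 0.1 kcal/mol of a difference; whether either level is right in itself, these counts do not say.

The rule, applied to this pair, misses by 0.2 kcal/mol, within the 0.3 kcal/mol allowed; and the isopropyl member keeps the lower reaction energy from B3LYP-D3(BJ)/def2-SVP to ωB97M-V/def2-TZVP.

How often such an estimate holds was counted on some computed cases of the class; for further cases it may hold less often.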